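In `COC(=O)[C:7]#[N+:6][S-:4].CO/[CH:9]=[CH:1]/C=O>>COC(=O)[C:7]1=[N:6][S:4][C@H:9](OC)[C@H:1]1C=O` two bonds have to be made, C7-C1 and S4-C9, and none has to be broken outright. C7-N6 drops from a triple to a double bond, and C1-C9 drops from a double to a single bond.

One reactant, `COC(=O)[C:7]#[N+:6][S-:4]`, is an open unit of three heavy atoms: C7 carries the methyl ester group, N6 stands in the middle with a formal positive charge, and S4 stands at the end with a formal negative charge. The other reactant, `CO/[CH:9]=[CH:1]/C=O`, has a carbon-carbon double bond with a methoxy group on C9 and a formyl group on C1, the two groups set trans across that double bond as drawn.

Which end meets which carbon? The drawn product answers that: C7 joins C1, the carbon with the formyl group, and S4 joins C9, the carbon with the methoxy group. The methoxy group therefore ends up on the carbon next to sulfur. C7 starts with two neighbours and ends with three: the ester carbon, N6 and C1. S4 starts with one neighbour, N6, and ends with two, N6 and C9. Each of C1 and C9 bears one hydrogen on both sides of the arrow, so no hydrogen moves.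

The product, `COC(=O)C1=NS[C@H](OC)[C@H]1C=O`, holds a five-membered ring of three carbons, one nitrogen and one sulfur. The nitrogen-sulfur bond is present on both sides of the arrow, and the two formal charges are gone from the drawn product. The ester group and the formyl group both stand outside the ring.

Energies are electronic, at B3LYP-D3(BJ)/def2-SVP; the barrier is counted from the complex of the two partners; each number in a solvent rests on single points at the gas-phase geometries and is set against the gas phase; 0.5 kcal/mol or less counts as about the same. For this step the calculation finds a barrier of 10.0 kcal/mol in the gas phase. In the conductor-like model acetonitrile lowers the barrier by 2.4 kcal/mol and toluene lowers it by 1.3 kcal/mol. In SMD acetonitrile lowers the barrier by 2.2 kcal/mol and toluene lowers it by 0.6 kcal/mol. Between the conductor-like model and SMD the barrier differs most for toluene: by 0.7 kcal/mol, SMD's being the higher. Charges are IAO charges. The labelled atoms are C7, the carbon bearing the ester group; N6, the nitrogen; S4, the sulfur; C9, the carbon bearing the methoxy group; and C1, the carbon bearing the formyl group; at them C7-C1 and S4-C9 form, C7-N6 drops to a double bond and C1-C9 drops to a single bond. The labelled atoms bear about as much charge, whatever its sign, at the transition state as at the reactant end of the path. Of every 100 steps computed alike whose labelled atoms bear about as much charge, signs aside, at the transition state, acetonitrile in the conductor-like model lowers the barrier in 48, leaves it about the same in 35 and raises it in 17: this step is one of the 48 with the lower barrier; in SMD acetonitrile lowers this step's barrier.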